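I start with what the forecaster could see. It saw the structures and the bonds that change. It saw no energy and no length from the calculation.

Here is the step as drawn: `N(/N=C1/c2c(ccc(Br)c2)NC1=O)=C1/SCC(=O)N1[c:6]1[cH:5][cH:4]c(O)cc1.F[C:7](F)F>>F[C:7]([C@@H:5]1[C:6](N2C(=O)CS/C2=N\N=C2/C(Nc3c2cc(cc3)Br)=O)C=CC(O)=[CH:4]1)(F)F`. In kind, the step is an attack of a small carbon radical on a ring carbon of a six-membered aromatic ring.

I read the labels next. C7 is the radical carbon and carries three fluorines. C5 is a ring carbon with one hydrogen. C6 is its neighbour and carries the ring nitrogen. C4 is its other neighbour. One bond forms, C5-C7. In the product, C6-C5 and C5-C4 drop to single bonds.

Now the forecaster's thinking. The forecaster pictured a strongly electrophilic radical attacking C5. It expected the strong new carbon-carbon bond to make the step clearly exothermic. The forecaster reasoned that the transition state should therefore be early. It expected the forming C5-C7 bond to be long there.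

The barrier came next in its reasoning. The forecaster argued that the electronic climb should be the minor part. It reasoned that bringing two separate species together should cost much more. The forecaster concluded that entropy would dominate the free energy barrier. It guessed one value for that barrier and one for C5-C7.

Now I turn to the calculation. I fix the setting: gas-phase free energy (298 K, 1 atm, low modes treated after Grimme), with barriers measured from the isolated molecules. Both geometries and energies rest on the neural network potential OrbMol v2.

The height comes first. The step has a 14.3 kcal/mol barrier. The blind guess of 11.0 kcal/mol for the barrier lies 3.3 kcal/mol under the calculated value. The path was traced from a single initial conformer.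

I commit to the two sides next. Between them stands a -11.8 kcal/mol reaction energy, between the separate, relaxed molecules of both sides.

Then the ring, picture by picture. On the side of the nitrogen-bearing carbon I find C6-C5 at 1.38 Å at the start of the path, a C6-C5 distance of 1.41 Å at the saddle and a C6-C5 distance of 1.50 Å at the product end of the path. On the opposite side I find C5-C4 at 1.39 Å at the path's start, a C5-C4 distance of 1.41 Å in the transition state and a C5-C4 distance of 1.50 Å in the path's last minimum.

The new bond remains. The product has C5-C7 of length 1.53 Å at the path's product end. The saddle point has a C5-C7 distance of 2.18 Å in the transition structure. The forecast of 2.35 Å for C5-C7 is 0.17 Å longer than the calculated value. The potential was fitted to ωB97M-V/def2-TZVPD. To match DFT on like steps, the energy of the separated reactants was raised by four tenths of a kcal/mol.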